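In `[N-:9]=[N+:3]=[O:7].C=CCN1C(=O)[CH:5]=[CH:6]C1=O>>C=CCN1C(=O)[C@H:5]2[O:7][N:3]=[N:9][C@H:6]2C1=O`, which bonds change between the labelled atoms, and how high is the barrier of the step? Two bonds have to be made, O7-C5 and N9-C6. Two drawn double bonds are affected as well: O7-N3 drops to a single bond, and C5-C6 drops to a single bond. N9-N3 is drawn as a double bond on both sides of the arrow. The step drawn here, read from left to right, is a 1,3-dipolar cycloaddition of nitrous oxide to an alkene.

The three-atom partner is a chain with N3 in the middle. N3 bears a formal positive charge and N9, at one end, a formal negative charge; O7, at the other end, is double-bonded to N3 and carries no formal charge. The alkene partner is a five-membered cyclic imide, whose ring holds one nitrogen, two carbonyl carbons, C5 and C6. C5 and C6 each carry one hydrogen and one carbonyl carbon, and the two are alike as drawn. The ring nitrogen bears an allyl group, whose double bond carries no label and stands unchanged in the product.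

The product has a new five-membered ring of C5, O7, N3, N9 and C6, fused to the imide ring at C5-C6. O7 now bears C5 and N3 by single bonds, N9 bears C6 by a single bond and keeps its double bond to N3, and neither N3 nor N9 carries a formal charge. C5 and C6 each keep one hydrogen, and each is now a stereocentre, drawn with a defined configuration.

Barriers from the separated molecules, in electronic energy, in the gas phase, on geometries optimised at B3LYP-D3(BJ)/def2-SVP. From B3LYP/def2-SVP to B3LYP-D3(BJ)/def2-SVP this step's barrier goes from 29.0 kcal/mol to 24.4 kcal/mol: by -4.6 kcal/mol. Of its class 75 steps are computed alike: for them that move has a median of -5.7 kcal/mol, and eight of ten lie between -6.5 kcal/mol and -4.7 kcal/mol: this step lies over the upper end of that span. A next step of this class computed alike: its barrier at B3LYP/def2-SVP plus the class's median, give or take 1.0 kcal/mol, is what to expect at B3LYP-D3(BJ)/def2-SVP: it held in eight of ten or more of these steps. For this step the sum is 23.3 kcal/mol and the barrier at B3LYP-D3(BJ)/def2-SVP 24.4 kcal/mol: 1.1 kcal/mol apart, outside the allowance; with nothing added the two barriers lie 4.6 kcal/mol apart; this step is itself among the 75 steps counted.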